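The bonds to be made and broken carry the atom labels of the reaction as drawn: `C[C:9]1=[CH:3][CH2:6][C:10](c2cc(F)cc(F)c2)=[CH:7][CH2:5]1>>C[c:9]1[cH:3][cH:6][c:10](-c2cc(F)cc(F)c2)[cH:7][cH:5]1.[H][H]`. As drawn, from left to right, this step is a loss of dihydrogen from a cyclohexa-1,4-diene to an arene. The reactant has one six-membered carbon ring with the sequence C9, C3, C6, C10, C7, C5. Its two ring double bonds are C3-C9 and C7-C10. Its two methylene carbons, C6 and C5, stand opposite each other in the ring: C6 is joined to C3 and C10, and C5 is joined to C9 and C7. Two bonds break, H6-C6 and C5-H5, one at each methylene carbon. One bond forms, H6-H5, and it joins these two hydrogens, which start on separate ring atoms, into a molecule of dihydrogen. Each methylene carbon also carries a second hydrogen, which stands outside the list of reacting atoms. Between the ring carbons, the change is one of bond order alone, as no carbon-carbon bond forms or breaks. C6-C3, C6-C10, C5-C7 and C9-C5 gain double-bond character, while C3-C9 and C7-C10 give up double-bond character. C9 bears a methyl group, and C10 bears a phenyl ring with fluorine atoms at both meta positions. C3 and C7 each bear one hydrogen. C9 and C10 also stand opposite each other in the ring, with C5 beside the methyl-bearing carbon and C6 beside the aryl-bearing carbon. What is new in the organic product is its arene ring, in which C6 and C5 each bear one hydrogen and the methyl group stands para to the fluorinated phenyl ring; the second product is dihydrogen. In this class one molecule passes through the saddle point; level, geometries and harmonic frequencies: B3LYP-D3(BJ)/def2-SVP, gas phase; both barriers count from the reactant at its lowest located minimum. Zero-point energy is what a molecule's vibrations keep at absolute zero; a barrier takes in its change from starting point to saddle point. The barrier goes from 46.5 kcal/mol in electronic energy to 41.9 kcal/mol with zero-point energy: by -4.6 kcal/mol. Four in five of 74 counted reactions of the class show a correction from -5.0 kcal/mol to -4.4 kcal/mol, median -4.6 kcal/mol. For a further reaction of the class: its electronic barrier less 4.6 kcal/mol, margin 0.4 kcal/mol: enough in at least four of five counted reactions. 46.5 kcal/mol less 4.6 kcal/mol leaves 41.9 kcal/mol; computed: 41.9 kcal/mol; the gap, 0.0 kcal/mol, lies inside the margin.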